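For the step `NC[NH:2][C:3](=O)[CH:1](N)O>>N[CH2:1]O.NC[N:2]=[C:3]=O`, which bonds are made and broken, what sits at the reacting atoms, and how does the barrier of the step stand among the steps of its class?

C1-H2 has to be made, and N2-H2 and C1-C3 have to be broken, while N2-C3 rises to a double bond. By its class are meant the steps of two public data sets, computed anew, that share its pattern of bonds formed, broken and changed in order between the same elements.

The reactant `NC[NH:2][C:3](=O)[CH:1](N)O` is an open-chain amide. The molecule holds three nitrogen atoms, and N2 is the one bonded to C3. N2 bears H2 and an aminomethyl group. C3 is the carbonyl carbon: it carries the carbonyl oxygen and is bonded to C1. C1 bears four different substituents: C3, an amino group, a hydroxy group and one hydrogen atom. The bonds from C1 to the amino group, the hydroxy group and that hydrogen atom stay as drawn, and so do the bonds within the aminomethyl group on N2. No atom in the reactant or in either product carries a formal charge.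

The reacting atoms are C1, N2, C3 and H2. One bond forms and two break in this one step, and a further bond changes its order. H2 passes from N2 to C1, and the molecule comes apart across C1-C3. At the saddle point the reacting atoms form a ring of four atoms.

New in the products are two things. C1-H2 gives C1 a further hydrogen atom in the aminomethanol `NCO`. The double bond between N2 and C3 makes `NC[N:2]=[C:3]=O` an isocyanate, in which C3 has double bonds to N2 and to oxygen, and N2 keeps the aminomethyl group.

Electronic energies in the gas phase, barriers from the minimum at the reactant end of the path; both levels on geometries from B3LYP-D3(BJ)/def2-SVP. From B3LYP/def2-SVP to B3LYP-D3(BJ)/def2-SVP this step's barrier goes from 91.1 kcal/mol to 91.3 kcal/mol: by +0.2 kcal/mol. The class's own record, 175 steps computed alike: a median move of 0.0 kcal/mol, eight of ten from -0.5 kcal/mol to +0.6 kcal/mol: this step lies inside that span. A small median move, 0.0 kcal/mol: what counts on a next step of this class computed alike is the allowance, 0.6 kcal/mol around the barrier at B3LYP/def2-SVP with the median added: it held in eight of ten or more of these steps. For this step too the sum came within the allowance: 91.1 kcal/mol, 0.2 kcal/mol from its barrier at B3LYP-D3(BJ)/def2-SVP; taken as it is, the barrier at B3LYP/def2-SVP misses that at B3LYP-D3(BJ)/def2-SVP by 0.2 kcal/mol; this step is itself among the 175 steps counted.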